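I look at what sits around the reacting atoms in `COC(=O)O[C@@H]1C[C@H:7]2[C:8](=O)[O:1][C@@H:6]1[CH:5]=[CH:9]2>>O=[C:8]=[O:1].COC(=O)O[C@@H]1C[CH:7]=[CH:9][CH:5]=[CH:6]1`. C8 is a carbonyl carbon. It is bonded to C7 and to the ring oxygen O1. O1 links C8 to C6. C5 and C9 carry the one ring double bond. C5 sits on C6, and C9 sits on C7. A methyl carbonate group stands on the ring carbon bonded to C6. That carbon reaches C7 through a methylene.

Two bonds break: C7-C8 and C6-O1. C8, O1 and the carbonyl oxygen become carbon dioxide. C8-O1 rises to a double bond. C5-C6 rises to a double bond. C7-C9 rises to a double bond. C9-C5 drops to a single bond. Those are the drawn changes, and I commit to them.

As drawn, from left to right, this step is a retro-Diels-Alder loss of carbon dioxide from the bicyclic adduct of a 2-pyrone and an alkene.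

What should happen, judged from the structures alone? The forecaster expected both breaking bonds to lengthen through a single transition state with no intermediate. That transition state should sit roughly midway between the two ends. The forecaster reasoned that breaking C6-O1 would put partial positive character on C6, allylic to the C5-C9 double bond. The oxygen should carry the negative character, delocalised with the carbonyl. Breaking C7-C8 should leave a charge at C7 that would be less polarised. The forecaster concluded that C6-O1 would run ahead of C7-C8. The forecaster reasoned that two single bonds would have to be partly broken before the new double bonds could compensate, and it judged the barrier from that.

Now I need the conventions. The setting, unless another is named: electronic energy, B3LYP-D3(BJ)/def2-SVP, the gas phase, with a barrier measured from the minimum at the reactant end of the path. Bond orders are Wiberg bond orders in the IAO basis.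

I watch C7-C8 and C6-O1 now. Once 2% of the stretch of the path in which the bonds change lies behind, the electronic energy at B3LYP-D3(BJ)/def2-SVP in the gas phase has come to 9.2 kcal/mol above the minimum at the reactant end of the path; C7-C8 measures 1.53 Å (bond order 0.92), C6-O1 measures 1.63 Å (0.81).

Where does the transition state lie? The transition state is reached at 51% of the stretch of the path in which the bonds change.

How high is the climb to it? The better functional gives a 39.2 kcal/mol barrier above the minimum at the reactant end of the path, in electronic energy at ωB97M-V/def2-TZVP//B3LYP-D3(BJ)/def2-SVP in the gas phase. The geometry's own level gives a 32.3 kcal/mol barrier above the minimum at the reactant end of the path, in electronic energy at B3LYP-D3(BJ)/def2-SVP in the gas phase. The blind forecast of 33.0 kcal/mol for the barrier in electronic energy above the minimum at the reactant end of the path at B3LYP-D3(BJ)/def2-SVP in the gas phase came out 0.7 kcal/mol too high, which counts as a hit.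

How far have the two breaking bonds gone at that saddle point? The blind forecast that the transition state would be central holds: at the transition state the two breaking bonds stand, on average, at 54% of their change in bond order; under 40% counts as early and over 60% as late, so it is central; the per cent of the stretch measures something else, the place on the way.

Do C6-O1 and C7-C8 change together or one after the other? C6-O1 reaches half of its change at 38% of the stretch of the path in which the bonds change, and C7-C8 reaches half of its change at 59% of that stretch. The blind forecast that C6-O1 would change before C7-C8 along the path holds: along the path C6-O1 changes before C7-C8.

The forecast that the path would run in one stage holds: along the path the bonds change in one stage.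

I check C7-C8 and C6-O1 once more. Once 76% of the stretch of the path in which the bonds change lies behind, the electronic energy at B3LYP-D3(BJ)/def2-SVP in the gas phase has come to 23.7 kcal/mol above the minimum at the reactant end of the path; C7-C8 measures 2.09 Å (bond order 0.24), C6-O1 measures 2.34 Å (0.07). From the point at 76% of that stretch the energy has 32.7 kcal/mol yet to fall to the minimum at the product end of the path. I close the step with a reaction energy of -9.0 kcal/mol between the minima at the two ends of the path, in electronic energy at B3LYP-D3(BJ)/def2-SVP in the gas phase.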